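Student: How much does the barrier of this one step depend on the level of theory?

Tutor: Begin with the ring of atoms in which the bonds change. At the saddle point of the step `C[CH:6]=[O:5].C/[CH:1]=[N:7]/[CH:9](C)O>>C[CH:6]([OH:5])[CH:1](C)/[N:7]=[C:9](/C)O`, six reacting atoms form that ring: C1, N7, C9, H9, O5 and C6. Now read the two sides of the drawing. On the left stand the aldehyde, with its double bond C6-O5, and the imine, whose carbon C1 carries a methyl group and is double-bonded to N7. N7 is joined to C9, and C9 bears a methyl group, a hydroxyl group and the hydrogen H9. On the right, C6-C1 is a new bond, O5-H9 is a new bond, and C9-H9 is lost. C1-N7 drops to a single bond, C9-N7 rises to a double bond, and C6-O5 drops to a single bond. So H9 has passed from C9 to O5, and a hydroxyl group now stands on C6.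

The saddle point and the minima on both sides were optimised at B3LYP-D3(BJ)/def2-SVP in the gas phase, and every other level here is a single point on those structures. How high is the barrier at the level of the optimisation? What does B3LYP/def2-SVP give on those structures, and what does M06-2X/def2-TZVP give? How far does each of these stand from the first value?

The level is B3LYP-D3(BJ)/def2-SVP in the gas phase and the energies are given in electronic energy, unless something else is named; a barrier is counted from the separated molecules. The step has a 26.6 kcal/mol barrier in electronic energy above the separated molecules at B3LYP-D3(BJ)/def2-SVP in the gas phase. The first single point yields a 33.4 kcal/mol barrier in electronic energy above the separated molecules at B3LYP/def2-SVP//B3LYP-D3(BJ)/def2-SVP in the gas phase. The second comes to a 32.8 kcal/mol barrier in electronic energy above the separated molecules at M06-2X/def2-TZVP//B3LYP-D3(BJ)/def2-SVP in the gas phase.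

Now for the shifts, taken in that order. Going from B3LYP-D3(BJ)/def2-SVP to B3LYP/def2-SVP//B3LYP-D3(BJ)/def2-SVP, in electronic energy in the gas phase, raises the barrier, counted from the separated molecules, by 6.8 kcal/mol. For the second single point, going from B3LYP-D3(BJ)/def2-SVP to M06-2X/def2-TZVP//B3LYP-D3(BJ)/def2-SVP, in electronic energy in the gas phase, raises the barrier, counted from the separated molecules, by 6.2 kcal/mol.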